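A: Here is the step as drawn: `[CH:5](=[CH:3]\C(c1sc(Nc2cccc(c2)C)nc1C)=O)/c1cc(OC)c(c(OC)c1)OC.[cH:1]1o[cH:7][cH:9][cH:4]1>>c1(cccc(c1)C)Nc1nc(c(C(=O)[C@H:3]2[C@H:5](c3cc(c(c(OC)c3)OC)OC)[C@@H:1]3O[C@H:7]2[CH:9]=[CH:4]3)s1)C`. In the substrate, C5 and C3 are the two alkene carbons. C5 carries the ring with three methoxy groups, and C3 carries the ketone group, whose other side holds a thiazole ring with an amino group on it. In the furan, C1 and C7 are the two carbons beside the oxygen. In the product, C5-C1 and C3-C7 are new bonds and an oxygen bridge spans the new ring. C5-C3, C1-C4 and C9-C7 drop to single bonds, while C4-C9 becomes a double bond. This is a Diels-Alder reaction.

B: Before any numbers, what would someone reading only these structures say about the height of the barrier?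

A: The forecaster was given the drawings, the changing bonds, the method and what was asked, and no number. The forecaster reasoned that reaction would cost the furan the stabilisation of its ring. It expected the ketone to activate the alkene by lowering its acceptor orbital. It reasoned that the push of the amino group through the thiazole would weaken that activation. It also expected the methoxy-bearing ring on C5 to donate into the alkene and weaken it further. The forecaster judged these effects against each other to reach its figure for the barrier.

B: And which new bond should be the shorter at the transition state?

A: The forecaster reasoned that the polarisation of the enone should make the beta carbon C5 the electrophilic end. It expected the furan carbon C1 to bond to C5 in preference. It therefore expected C5-C1 to be clearly the shorter forming bond, with C3-C7 the longer one. It thought the aryl group on C5 would temper this unevenness and leave its direction intact.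

B: Then to the calculation. How high does the barrier lie?

A: The neural network potential OrbMol v2 provided energies and geometries. The potential mimics ωB97M-V with def2-TZVPD. Energies and geometries both carry a correction from a small network taught on related steps at the potential's target DFT level. Barriers are counted from the isolated molecules, as gas-phase electronic energy. The climb comes out as a barrier of 18.1 kcal/mol. The blind guess of 20.0 kcal/mol for the barrier turned out 1.9 kcal/mol too high. One initial conformer underlies the barrier.

B: What about the two sides of the step?

A: For the whole step the computation shows a -11.1 kcal/mol reaction energy, between the separate, relaxed molecules of both sides.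

B: What does the saddle point look like, bond by bond?

A: GFN2-xTB yielded both the charges and the Wiberg bond orders. The two forming bonds show a C5-C1 bond order of 0.43 at the transition state and a C3-C7 bond order of 0.32. The alkene bond of the substrate has a C5-C3 bond order of 1.36. Around the furan carbons the calculation returns a C1-C4 bond order of 1.28, a C4-C9 bond order of 1.56 and a C9-C7 bond order of 1.32.

B: What lengths do the new bonds have in the product?

A: The computed structure shows C5-C1 measuring 1.56 Å at the product end of the path, and C3-C7 at 1.57 Å at the path's end.

B: And the same two bonds at the transition state?

A: The calculation returns C5-C1 at 2.00 Å at the saddle point. The guess of 2.08 Å for C5-C1 turned out 0.08 Å too long. On the other side of the furan ring the computed structure has C3-C7 of length 2.20 Å at the saddle. The guess of 2.42 Å for C3-C7 proved 0.22 Å too long. The carbonyl group on the alkene lies under the diene (endo), and the other approach is not told here.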